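Start with what sits on the reacting atoms in `COc1cccc([NH2+:6][BH3-:4])c1.C[N:9]=[CH2:1]>>COc1cccc([NH:6][BH2:4])c1.C[NH:9][CH3:1]`: N6 carries an aryl ring with a methoxy group in the meta position and has B4 as its neighbour, while N9 carries a methyl group and C1 is a bare methylene end.

The step drawn here, read from left to right, is a transfer of two hydrogens from an amine borane to an imine.

Partner A is `[BH3-:4][NH2+:6]c1cccc(OC)c1`, which bears B4, N6, H4 and H6, and partner B is `[CH2:1]=[N:9]C`, which bears C1 and N9.

Which bonds have to change? You can read that off the drawing: H4 travels from B4 to C1, and H6 travels from N6 to N9. H6-N9 and H4-C1 form, H6-N6 and B4-H4 break, and C1-N9 drops to a single bond.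

What should you look for, going by the structures alone? The forecaster reasoned that the aryl group on N6 would make H6 markedly more acidic than in a simple alkyl case. That should favour early proton transfer, with the loss of the old bond to N6 running ahead of the gain of the new bond to N9. H6 should also sit closer to N6 than to N9. The forecaster also reasoned that no charge separation would develop, and that this should set the height of the barrier.

So what does the transition state look like? The saddle point shows H6-N9 at 1.21 Å and H4-C1 at 1.88 Å and H6-N6 at 1.39 Å and B4-H4 at 1.29 Å at the transition state. On the N9 side, the forecast of 1.45 Å for H6-N9 proved 0.24 Å too long. The forecast of 1.15 Å for H6-N6 proved 0.24 Å too short.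

How far has each bond come? Bond orders are Wiberg bond orders in the IAO basis and charges are IAO charges, at B3LYP-D3(BJ)/def2-SVP. Take the two bonds around H6 now: H6-N9 has made 53% of its change in bond order at the transition state, and H6-N6 has made 55% of its change in bond order. The blind forecast that H6-N6 would be further along than H6-N9 at the transition state does not hold: at the transition state, H6-N6 and H6-N9 are about equally far along. Now look at the two bonds around H4: H4-C1 has made 17% of its change in bond order at the transition state, and B4-H4 has made 20% of its change in bond order. As for the sequence, along the path H4-C1 lags behind H6-N6.

Where between reactant and product does that leave the saddle point? On average the four forming and breaking bonds stand at 36% of their change in bond order at the transition state, and this is an early transition state. The path has a single stage.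

Now you can turn to the energies. The setting, unless another is named: electronic energy, ωB97M-V/def2-TZVP//B3LYP-D3(BJ)/def2-SVP, the gas phase, with a barrier measured from the separated molecules. What does it cost to bend each partner into shape? The electronic distortion energy of partner A at B3LYP-D3(BJ)/def2-SVP in the gas phase, 37.0 kcal/mol, is larger than that of partner B, 3.3 kcal/mol. Against that bill stands an electronic interaction energy of -38.0 kcal/mol between the two distorted partners at the transition state at B3LYP-D3(BJ)/def2-SVP in the gas phase.

How high is the barrier, then? The calculation gives a barrier that comes to 10.5 kcal/mol above the separated molecules, in electronic energy at ωB97M-V/def2-TZVP//B3LYP-D3(BJ)/def2-SVP in the gas phase. The blind forecast of 17.0 kcal/mol for the barrier in electronic energy above the separated molecules at ωB97M-V/def2-TZVP//B3LYP-D3(BJ)/def2-SVP in the gas phase proved 6.5 kcal/mol too high.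

And where does the step end? It ends with a -33.1 kcal/mol reaction energy between the separate, relaxed molecules of the two sides, in electronic energy at ωB97M-V/def2-TZVP//B3LYP-D3(BJ)/def2-SVP in the gas phase.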